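Read as drawn, `[CH:6]#[N+:7][NH-:3].CC(C)[C:8](C)=[CH2:9]>>CC(C)[C@:8]1(C)[NH:3][N:7]=[CH:6][CH2:9]1` places hydrogen alone on the two end atoms of one partner, and a methyl group and an isopropyl group on one alkene carbon of the other. The step drawn here, read from left to right, is a 1,3-dipolar cycloaddition of a nitrile imine to an alkene.

The nitrile imine, `[CH:6]#[N+:7][NH-:3]`, is a chain of three heavy atoms: C6, N7 and N3. C6 bears one hydrogen and is joined to N7 by a triple bond. N7 bears no hydrogen and carries the formal positive charge. N3, joined to N7 by a single bond, bears one hydrogen and carries the formal negative charge. The alkene, `CC(C)[C:8](C)=[CH2:9]`, has its double bond between C8 and C9. C9 is a methylene end with two hydrogens. C8 bears the methyl group and the isopropyl group and has no hydrogen, and the branching carbon of the isopropyl group is bonded directly to it.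

Two bonds form in this step: C6-C9 joins the carbon end of the nitrile imine to the methylene end of the alkene, and N3-C8 joins the nitrogen end to the carbon that carries the two groups. C6-N7 drops to a double bond and C9-C8 drops to a single bond. N7-N3 is drawn as a single bond on each side of the arrow. At the saddle point the reacting atoms form a ring of five atoms.

The product, `CC(C)[C@:8]1(C)[NH:3][N:7]=[CH:6][CH2:9]1`, is neutral as drawn and holds a new five-membered ring of C8, N3, N7, C6 and C9. C8 bears the methyl group, the isopropyl group, N3 and C9, and is drawn as a stereocentre of one configuration.

Counted from the separated molecules: electronic energies, gas phase, geometries from B3LYP-D3(BJ)/def2-SVP throughout. This step's barrier reads 4.5 kcal/mol at B3LYP-D3(BJ)/def2-SVP and 7.1 kcal/mol at B3LYP-D3(BJ)/def2-TZVP, a move by +2.6 kcal/mol. The class's own record, 173 steps computed alike: a median move of +2.6 kcal/mol, eight of ten from +2.1 kcal/mol to +3.9 kcal/mol: this step lies inside that span. For a next step of this class computed alike: add the class's median to the barrier at B3LYP-D3(BJ)/def2-SVP and allow for 1.3 kcal/mol: so near the sum came to the barrier at B3LYP-D3(BJ)/def2-TZVP in eight of ten or more of these steps. For this step too the sum came within the allowance: 7.1 kcal/mol, 0.0 kcal/mol from its barrier at B3LYP-D3(BJ)/def2-TZVP.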